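`[H]/N=C(\N)c1ccc2cc([C:6](Cc3ccccc3)=[O:7])ccc2c1.[IrH+:1]1<-2<-3<-4<-5(<-[cH]6[cH]2[cH]5[cH-]3[cH]64)<-[NH2:5]CC[N:2]1S(=O)(=O)c1ccc(C)cc1`

A: Our organic partner is a ketone: the carbonyl C6-O7 carries a benzyl group and a naphthalene ring with an amidine at its far end, and here it meets an iridium complex: `[H]/N=C(\N)c1ccc2cc([C:6](Cc3ccccc3)=[O:7])ccc2c1.[IrH+:1]1<-2<-3<-4<-5(<-[cH]6[cH]2[cH]5[cH-]3[cH]64)<-[NH2:5]CC[N:2]1S(=O)(=O)c1ccc(C)cc1>>[H]/N=C(\N)c1ccc2cc([C@@H:6](Cc3ccccc3)[OH:7])ccc2c1.[Ir+:1]1<-2<-3<-4<-5([NH:5]CC[N:2]1S(c1ccc(cc1)C)(=O)=O)<-[cH]1[cH]5[cH-]2[cH]4[cH]31`. Where does the ketone sit?

B: At the start and at the end the two drawn molecules make up a single complex. The geometries and energies were produced by OrbMol v2, which is a neural network potential.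

A: And what takes place between the partners?

B: What happens here is the reduction of a carbonyl group by an iridium hydride and the amine bound beside it.

A: Then let us read the metal first. What does it carry?

B: At the start Ir1 bears cyclopentadienyl and a tosylated ethylenediamine. The ethylene bridge between N2 and N5 forms a chelate ring with Ir1, the tosyl group sits on N2, and the hydride H1 sits on Ir1, while the amine N5 carries H5.

A: How do I read the ligand side of the drawing?

B: Arrows in the drawing mark ligand atoms that lend electrons to the metal, and arrows from neighbouring carbons stand together for one side-on hold.

A: And the overall charge?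

B: The whole is neutral, as the charges drawn on the metal and on its ring cancel.

A: Which atoms take part in the change?

B: As drawn, C6-H1 and O7-H5 form while Ir1-H1 and N5-H5 break. The ketone ends as a secondary alcohol, and the end drawing gives C6 a defined configuration.

A: The start leaves one thing open. Which way round does the ketone lie against the metal complex?

B: The aromatic ring on C6 faces the ring ligand of Ir1, and the opposite arrangement was not computed.

A: Where are the two hydrogens at the transition state?

B: The hydride still bridges metal and carbon at the saddle point, nearer to carbon, while the proton is on the move.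

A: Take the hydride first, with its lengths at the three points.

B: Before the step Ir1-H1 is 1.59 Å, at the saddle point 2.00 Å. C6-H1 passes from 1.23 Å in the transition structure to 1.10 Å after the step.

A: Now the proton on its way from nitrogen to oxygen.

B: Before the step N5-H5 is 1.02 Å, at the transition state 1.17 Å. O7-H5 is 0.98 Å after the step. No length is given for O7-H5 at the transition state, where the method is less certain. At the transition state the angle N5-H5-O7 comes to 168°.

A: What about the carbonyl and the nitrogens on the metal?

B: O7-C6 runs from 1.22 Å before the step to 1.32 Å in the transition structure and to 1.41 Å after the step. Ir1-N5 runs from 2.15 Å through 2.08 Å at the transition state to 1.94 Å. At the saddle point Ir1-N2 measures 2.06 Å; it is 2.10 Å before the step and 2.01 Å after the step. OrbMol v2 aims to copy ωB97M-V/def2-TZVPD, and a small network trained at that level on similar steps corrected its electronic energies.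

A: What does the step cost?

B: Numbers mean gas-phase electronic energy, counted from the starting minimum. The step has an activation barrier of 22.1 kcal/mol. A single conformer and arrangement of the partners was followed, and a lower one is not ruled out.

A: And where does it finish?

B: The end lies 2.7 kcal/mol above the start. The electronic energies include no zero-point energy, while a hydrogen moves in this step.

A: Where does this stand within the whole reaction?

B: This is one step of the cycle, from a complex taken as already formed.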